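In `COC(=O)[C:6](S(C)(=O)=O)=[N+:3]=[N-:5].CC(=O)[C:2]#[CH:1]>>COC(=O)[C@:6]1(S(C)(=O)=O)[N:3]=[N:5][C:2](C(C)=O)=[CH:1]1` two groups sit on the diazo carbon C6: a methyl ester group, joined through its carbonyl carbon, and a methylsulfonyl group, joined through its sulfur. The alkyne carries an acetyl group on C2, joined through the ketone carbon, and C1 at the open end of the triple bond bears one hydrogen. As drawn, from left to right, this step is a 1,3-dipolar cycloaddition of a diazo compound to an alkyne.

Which atoms of the diazo compound take part? The reacting unit is the chain C6, N3, N5. C6 is double-bonded to N3, which carries the formal plus charge, and N3 is double-bonded to N5, which carries the formal minus charge. C6 bears no hydrogen: its neighbours are the two groups and N3.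

Which atoms of the alkyne take part? Both ends of the triple bond, C1 and C2, take part. The ketone carbonyl of the acetyl group stands outside the bonds that change.

Which end meets which? C6 meets C1, and the new bond C6-C1 forms. N5 meets C2, and the new bond N5-C2 forms. The carbon with the ester and sulfonyl groups is joined to the alkyne carbon with the hydrogen, and the end nitrogen is joined to the alkyne carbon with the acetyl group.

What becomes of the bonds already there? C6-N3 drops to a single bond. C1-C2 drops to a double bond. N3-N5 is drawn double on both sides of the arrow, and the formal charges on N3 and N5 are gone.

What is new in the product? A five-membered ring of C6, N3, N5, C2 and C1 is new. C6 is now a stereocentre with four single bonds.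

Gas phase, electronic energies, barriers from the separated molecules; the geometries come from B3LYP-D3(BJ)/def2-SVP.

19.3 kcal/mol at B3LYP/def2-SVP, 10.3 kcal/mol at B3LYP-D3(BJ)/def2-SVP: this step's barrier moves by -9.0 kcal/mol between the two. Of its class 226 steps are computed alike: for them that move has a median of -7.9 kcal/mol, and eight of ten lie between -9.7 kcal/mol and -6.2 kcal/mol: this step lies inside that span. A next step of this class computed alike: its barrier at B3LYP/def2-SVP plus the class's median, give or take 1.8 kcal/mol, is what to expect at B3LYP-D3(BJ)/def2-SVP: it held in eight of ten or more of these steps. Held against this step: the sum, 11.4 kcal/mol, lies 1.1 kcal/mol from the barrier at B3LYP-D3(BJ)/def2-SVP, 10.3 kcal/mol: inside the allowance.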